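Do the two new bonds in `Fc1cccc([N:8]=[N+:1]=[N-:9])c1.C/[CH:4]=[CH:3]\[N+](=O)[O-]>>C[C@@H:4]1[N:8](c2cccc(F)c2)[N:1]=[N:9][C@@H:3]1[N+](=O)[O-]` form in a single event, and what barrier stands before them?

The step drawn here, read from left to right, is a 1,3-dipolar cycloaddition of an azide to an alkene. Partner A is `[N-:9]=[N+:1]=[N:8]c1cccc(F)c1`, which bears N1, N8 and N9, and partner B is `C/[CH:4]=[CH:3]\[N+](=O)[O-]`, which bears C3 and C4.

Start from the drawing. N8 carries the fluorophenyl ring and N9 is the terminal nitrogen, with N1 between them. C4 carries the methyl group and C3 carries the nitro group. Two bonds form, N8-C4 and N9-C3. C4-C3 drops to a single bond, and so does N8-N1. The product is a five-membered ring of three nitrogens and two carbons. Each partner has two different ends. Does one new bond run ahead of the other? Where between reactant and product does the transition state lie?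

The optimised structure has N8-C4 at 2.10 Å and N9-C3 at 2.13 Å at the transition state. The path ends with N8-C4 measuring 1.47 Å at the product end of the path and N9-C3 measuring 1.46 Å.

Bond orders are Wiberg bond orders in the IAO basis and charges are IAO charges, at B3LYP-D3(BJ)/def2-SVP. How far has each new bond come at the saddle point? The structure shows N8-C4 with a bond order of 0.36 at the transition state and N9-C3 with a bond order of 0.36. In terms of progress, N8-C4 has made 38% of its change in bond order, and N9-C3 has made 35% of its change in bond order. Does either bond lead? At the transition state, N8-C4 and N9-C3 are about equally far along. Along the path N8-C4 and N9-C3 change together, and the path runs in one stage. Among the bonds already in place, the structure has C4-C3 with a bond order of 1.44 at the transition state and N9-N1 with a bond order of 2.12. The transition state is early.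

How high is the climb to this structure? What follows is electronic energy at ωB97M-V/def2-TZVP on geometries from B3LYP-D3(BJ)/def2-SVP in the gas phase, with each barrier counted from the separated molecules, wherever nothing else is named. The calculation gives a 17.5 kcal/mol barrier at ωB97M-V/def2-TZVP//B3LYP-D3(BJ)/def2-SVP in the gas phase, in electronic energy, above the separated molecules.

What does it cost to bend each partner into shape? The electronic distortion energy of partner A at B3LYP-D3(BJ)/def2-SVP in the gas phase, 21.7 kcal/mol, is larger than that of partner B, 9.0 kcal/mol. Against this cost stands an electronic interaction energy of -18.4 kcal/mol between the two distorted partners at the transition state at B3LYP-D3(BJ)/def2-SVP in the gas phase.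

Where does the step end? The two sides are separated by a reaction energy of -28.5 kcal/mol at ωB97M-V/def2-TZVP//B3LYP-D3(BJ)/def2-SVP in the gas phase, in electronic energy, between the separate, relaxed molecules of the two sides.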